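Partner A is `C=CC[N+:6](=[CH2:9])[O-:1]`, which bears O1, N6 and C9, and partner B is `[CH2:2]=[C:8](C)OC`, which bears C2 and C8. In partner A the nitrogen N6 carries a formal positive charge, an allyl group, the negatively charged oxygen O1 and a double bond to the methylene carbon C9. In partner B the alkene carbon C8 carries a methoxy group and a methyl group, whereas C2 is an unsubstituted methylene end. The product `C=CC[N:6]1[CH2:9][C@:8](C)(OC)[CH2:2][O:1]1` contains a five-membered ring. To reach it, C9-C8 forms and O1-C2 forms, C9-N6 drops to a single bond, and C8-C2 drops to a single bond. C8 ends up bonded to four atoms other than hydrogen.

The forecaster reasoned that the oxygen end of partner A is its nucleophilic end and that C9 is its electrophilic end. It reasoned that C2 is the nucleophilic carbon of partner B and that C8 is the electrophilic one. To the forecaster this pairing of ends was mismatched, so the two new bonds should develop rather evenly. The forecaster argued that the two substituents on C8 should keep C9 at a distance there, and that the bond at the open methylene C2 would be slightly further along. The forecaster expected the mismatch and the new quaternary centre to push the barrier up, while the ether oxygen was thought to bring it down again somewhat.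

The optimised saddle point is an exo arrangement in which the reacting atoms form a ring of five, with C9-C8 at 2.11 Å and O1-C2 at 2.14 Å at the transition state. Endo and exo go by the alkene's methyl group here, and not by its ether group. For the carbon-carbon contact, the forecast of 2.35 Å for C9-C8 was 0.24 Å too long. The forecast of 2.05 Å for O1-C2 was 0.09 Å too short, which counts as a hit. How much bonding do these distances carry? A convention is needed for that: the charges are IAO charges and the bond orders are of Wiberg's kind, in the IAO basis, at B3LYP-D3(BJ)/def2-SVP. On this scale the bond order of C9-C8 at the transition state, 0.41, and that of O1-C2, 0.36, are about the same. Regarding the relative progress of the pair, the blind forecast that O1-C2 would be further along than C9-C8 at the transition state stays open: the calculation does not settle it. The motion across the saddle point belongs to a single imaginary frequency of 431i cm-1. Where between the two ends does this geometry lie? By the bond orders, the two forming bonds have made 40% of their change in bond order on average at the transition state, and this is an early transition state. Along the whole reaction coordinate, the path runs in one stage.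

The energies come next, under one convention: unless something else is named, an energy here is an enthalpy at ωB97M-V/def2-TZVP on geometries from B3LYP-D3(BJ)/def2-SVP in the gas phase, and a barrier is counted from the complex of the two partners. The climb to the saddle point amounts to a 20.3 kcal/mol barrier in enthalpy above the complex of the two partners at ωB97M-V/def2-TZVP//B3LYP-D3(BJ)/def2-SVP in the gas phase. As to its height, the blind forecast of 15.5 kcal/mol for the barrier in enthalpy above the complex of the two partners at ωB97M-V/def2-TZVP//B3LYP-D3(BJ)/def2-SVP in the gas phase was 4.8 kcal/mol too low. Ring closure ends with a reaction energy of -26.1 kcal/mol in enthalpy between the minima at the two ends of the path at ωB97M-V/def2-TZVP//B3LYP-D3(BJ)/def2-SVP in the gas phase.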